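Let us begin with what is drawn on the board: `N(C)c1n2ncc([CH2:8]c3ccoc3)c2nc(n1)C.c1c2c(C([N:1]([O:5])C2=O)=O)ccc1>>n1c2n(c(nc1C)NC)ncc2[CH:8]c1cocc1.c1cccc2c1C(=O)[N:1]([OH:5])C2=O`. On the left we have the substrate, whose methylene carbon C8 carries H8 and is bonded to both a furan ring and the five-membered ring of a fused bicycle. Beside it stands the phthalimide oxyl, with its unpaired electron drawn on O5, and O5 is bonded to N1. On the right, the former H8 sits on O5 and C8 has lost it, so the H8-O5 bond forms and the C8-H8 bond breaks. This is a hydrogen atom transfer to the phthalimide N-oxyl radical.

Before any figure goes up, let us walk through a blind forecast. The forecaster had the structures, the bonds that change, the method and the questions, and no number. The forecaster reasoned that the carbon radical could spread into both rings, and that this would weaken C8-H8 well below an ordinary benzylic position. The two rings should also help by stabilising some charge transfer to the oxyl at the transition state. Against that, the forecaster argued that perfect alignment of both rings with the breaking bond would be out of reach. Weak contacts between the two partners should also be partly lost at the transition state. The forecaster assumed that oxyl radicals meet an intrinsic barrier of their own in such steps. From all this the forecaster concluded on one value for the barrier.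

For the geometry, the forecaster pictured a slightly early transition state with H8 roughly central between C8 and O5. The forecaster reasoned that oxygen-hydrogen bonds are intrinsically shorter than carbon-hydrogen bonds, so C8-H8 should be the longer of the two distances.

Now we turn to the calculation: numbers mean gas-phase electronic energy, counted from the two partners' complex. Behind the geometries and energies stands the neural network potential OrbMol v2. The potential imitates ωB97M-V with def2-TZVPD. Electronic energies were corrected by a small network taught on similar steps at the potential's target DFT level. The first thing we write up is a barrier of 16.4 kcal/mol. The blind guess of 9.5 kcal/mol for the barrier was 6.9 kcal/mol too low. Next comes a -1.3 kcal/mol reaction energy from start to end of the path, the products staying together as one complex. The barrier counts from a single arrangement and conformer of the partners, and a lower one is not ruled out.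

Let us take the geometry slowly, one bond at a time. One length belongs to the oxyl itself, and we list an N1-O5 distance of 1.25 Å at the path's reactant end, an N1-O5 distance of 1.31 Å at the saddle and an N1-O5 distance of 1.36 Å at the end of the path. Now we take the breaking bond. We pair a C8-H8 distance of 1.09 Å at the path's start with C8-H8 at 1.28 Å in the transition state. The guess of 1.28 Å for C8-H8 proved right to the printed digit. That leaves the forming bond on the board. We set an H8-O5 distance of 0.97 Å at the path's end beside H8-O5 measuring 1.30 Å in the transition state. The guess of 1.23 Å for H8-O5 turned out 0.07 Å too short. Zero-point energy is missing from the electronic energies, and a hydrogen moves in this step.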